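Which bonds form and which break in the step `CC(C)(Br)[C:4]#[CH:8].C[S:9][OH:2]>>CC(C)(Br)/[CH:4]=[CH:8]/[S@@:9](C)=[O:2]`, and what sits at its reacting atoms? In the alkyne `[CH:8]#[C:4]C(C)(C)Br`, the triple bond C4-C8 ends at C8, a terminal carbon with one hydrogen, and C4 bears a tertiary carbon that carries bromine and two methyl groups. In the partner `C[S:9][OH:2]`, S9 bears a methyl group and O2, and O2 bears H2. As drawn, from left to right, this step is a syn addition of a sulfenic acid to an alkyne over five centres, giving the vinyl sulfoxide. The product side holds one molecule, `C[S@@:9](=[O:2])/[CH:8]=[CH:4]/C(C)(C)Br`. Two bonds are new: C4-H2 forms at the internal alkyne carbon, and C8-S9 forms at the terminal one. O2-H2 breaks. C4-C8, drawn triple in the alkyne, is drawn double in the product, and the sulfur-oxygen bond, drawn single in the acid, is also drawn double there. Across C4-C8, the drawing places H2 and S9 on one side, with the tertiary carbon and S9 on opposite sides. S9 is drawn as a stereocentre with a defined configuration. Both reaction energies are differences between the separate, relaxed molecules of the two sides, product side less reactant side; the level is B3LYP-D3(BJ)/def2-SVP in the gas phase, for geometries and harmonic frequencies too; in this class two molecules become one. This step's reaction energy is -27.8 kcal/mol in electronic energy and -24.9 kcal/mol with zero-point energy: a correction of +2.9 kcal/mol. Zero-point energy is what vibrations hold even at absolute zero; where two molecules join, part of their translation and rotation turns into new vibrations, which add to the product side's zero-point energy. Across all classes, over 22,029 computed steps in which two molecules become one (none larger than 28 non-hydrogen atoms), the median of the corrections is +4.5 kcal/mol and four in five fall between +3.4 kcal/mol and +5.6 kcal/mol; so a step of no known class is estimated by its electronic reaction energy plus 4.5 kcal/mol, with 1.1 kcal/mol as the margin. That margin comes from the classes counted, most of them cycloadditions, and holds less often outside them. +2.9 kcal/mol is the median correction of 289 counted steps of this one class; four in five of them lie from +2.7 kcal/mol to +3.1 kcal/mol; this step's own correction lies inside that range. For a further step of the class: add 2.9 kcal/mol to its electronic reaction energy to obtain the one with zero-point energy; margin 0.2 kcal/mol, that range's farthest reach from its median; the margins told here describe the correction's spread, not the reaction energy's accuracy. On this step the coarser rule gives -23.3 kcal/mol against -24.9 kcal/mol computed: 1.6 kcal/mol apart, outside the coarser rule's margin of 1.1 kcal/mol. With the class's median, -27.8 kcal/mol plus 2.9 kcal/mol, the estimate for this step, -24.9 kcal/mol, meets the computed value to the tenth; on this step the class's rule is the closer of the two.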